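How high is the barrier for this step, and how far does that number differ from one level of theory to another?

Let us begin with the drawing, and take our time over it: `COC(OC)c1cc[c:2]([O:6][C:5](SC)=[S:1])cc1>>COC(OC)c1cc[c:2]([S:1][C:5](SC)=[O:6])cc1`. C2 is a carbon of a benzene ring, and the ring carbon opposite it carries a carbon with two methoxy groups and one hydrogen. On the left, C2 bears O6, and O6 is joined to C5. C5 carries a methylthio group and is double-bonded to S1. On the right, C2 bears S1, S1 is joined to C5, and C5 is double-bonded to O6, with the methylthio group still in place. So C2-S1 forms and C2-O6 breaks. O6-C5 rises to a double bond, and C5-S1 drops to a single bond.

As drawn, from left to right, this step is a 1,3 shift of an aryl group from oxygen to sulfur in O-aryl thiono compounds.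

The reactant, the saddle point and the product were all optimised at B3LYP-D3(BJ)/def2-SVP. Every other level you meet here is a single point on those same structures. That leaves three questions. How high does the saddle point stand above the reactant? What is the energy difference between the two ends of the step? And how far do these numbers differ from level to level?

Unless something else is named, an energy here is an electronic energy at B3LYP-D3(BJ)/def2-SVP in the gas phase and a barrier is counted from the reactant at its lowest located minimum. For the saddle point, the calculation arrives at a 40.4 kcal/mol barrier in electronic energy above the reactant at its lowest located minimum at B3LYP-D3(BJ)/def2-SVP in the gas phase. The step as drawn comes with a reaction energy that comes to -13.4 kcal/mol in electronic energy between the reactant and the product, each at its lowest located minimum at B3LYP-D3(BJ)/def2-SVP in the gas phase.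

Next comes B3LYP/def2-SVP, on the same structures. Its result for the saddle point is a 40.7 kcal/mol barrier in electronic energy above the reactant at its lowest located minimum at B3LYP/def2-SVP//B3LYP-D3(BJ)/def2-SVP in the gas phase. For the two ends, this single point yields a reaction energy that comes to -13.2 kcal/mol in electronic energy between the reactant and the product, each at its lowest located minimum at B3LYP/def2-SVP//B3LYP-D3(BJ)/def2-SVP in the gas phase. What, then, does the dispersion term do to the barrier? At B3LYP-D3(BJ)/def2-SVP, in electronic energy, the D3(BJ) dispersion term moves the barrier, counted from the reactant at its lowest located minimum, by 0.3 kcal/mol: the two values count as about the same.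

Last of all, the saddle point comes out with a 39.1 kcal/mol barrier in electronic energy above the reactant at its lowest located minimum at PBE0-D3(BJ)/def2-TZVP//B3LYP-D3(BJ)/def2-SVP in the gas phase. For the two ends of the step, the calculation has a reaction energy that comes to -15.7 kcal/mol in electronic energy between the reactant and the product, each at its lowest located minimum at PBE0-D3(BJ)/def2-TZVP//B3LYP-D3(BJ)/def2-SVP in the gas phase. How large is the shift in the barrier against the level of the geometry? With B3LYP-D3(BJ)/def2-SVP as the reference, PBE0-D3(BJ)/def2-TZVP//B3LYP-D3(BJ)/def2-SVP gives a barrier, counted from the reactant at its lowest located minimum, that is 1.3 kcal/mol lower, in electronic energy in the gas phase.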